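Student: What happens in `C[C:7]1=[CH:8][CH:6]=[C:10](c2ccoc2)[CH2:5][CH2:4]1.Cl[C:1]#[CH:3]>>C[c:7]1[cH:8][cH:6][c:10](-c2ccoc2)[cH:5][cH:4]1.Cl[CH:1]=[CH2:3]`, bond by bond, and how high is its barrier?

Tutor: Let us name the two molecules, then look at their frontier orbitals: partner A is `C[C:7]1=[CH:8][CH:6]=[C:10](c2ccoc2)[CH2:5][CH2:4]1`, which bears C4, C5, C6, C7, C8, H5, C10 and H4, and partner B is `[CH:3]#[C:1]Cl`, which bears C1 and C3. Partner A has the HOMO of partner A at -5.3 eV at B3LYP-D3(BJ)/def2-SVP and the LUMO of partner A at -1.1 eV at B3LYP-D3(BJ)/def2-SVP. Partner B has the HOMO of partner B at -7.5 eV at B3LYP-D3(BJ)/def2-SVP and the LUMO of partner B at 0.9 eV at B3LYP-D3(BJ)/def2-SVP. Which partner gives electrons? The gap from the HOMO of partner B to the LUMO of partner A at B3LYP-D3(BJ)/def2-SVP, 6.5 eV, is larger than the gap from the HOMO of partner A to the LUMO of partner B at B3LYP-D3(BJ)/def2-SVP, 6.2 eV. To follow the electrons themselves, we need a definition: by bond order is meant the Wiberg bond order in the IAO basis, by charge the IAO charge, at B3LYP-D3(BJ)/def2-SVP. Partner A has given up 0.15 e of charge at the transition state, and partner B has taken up 0.15 e of charge at the transition state.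

Now turn to the drawing. As drawn, from left to right, this step is a transfer of two hydrogens from a cyclohexadiene to an alkyne, drawn as one step. Partner A has a ring of six carbons, in which C5 carries H5 and C4 carries H4. C5 is joined to C10, which bears the furan ring, and C4 is joined to C7, which bears the methyl group. In partner B, the chlorine stands on C1, and C3 is the terminal carbon. H5 has to move from C5 to C3, and H4 has to move from C4 to C1. So two bonds form, H5-C3 and H4-C1, and two break, H5-C5 and C4-H4. Do the two hydrogens travel as a pair, and how far has each bond come at the saddle point?

The optimised structure has H5-C3 at 1.58 Å and H4-C1 at 1.49 Å and H5-C5 at 1.23 Å and C4-H4 at 1.25 Å at the transition state. Which new bond has come further? H4-C1 and H5-C3 are about equally far along at the transition state. The four forming and breaking bonds have made 32% of their change in bond order on average at the transition state, and the saddle point is early. As for the motion, the path runs in one stage, and along the path H4-C1 and H5-C3 change together. What movement carries the system across the saddle point? The calculation finds a single imaginary frequency of 1067i cm-1, and of the stretching of the four forming and breaking bonds in the imaginary mode, H4-C1 makes up 34%.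

How high is the climb to that point? What follows is electronic energy at ωB97M-V/def2-TZVP on geometries from B3LYP-D3(BJ)/def2-SVP in the gas phase, with each barrier counted from the complex of the two partners, wherever nothing else is named. The step has a barrier of 35.7 kcal/mol at ωB97M-V/def2-TZVP//B3LYP-D3(BJ)/def2-SVP in the gas phase, in electronic energy, above the complex of the two partners. And where does the step end? Next comes a -55.3 kcal/mol reaction energy at ωB97M-V/def2-TZVP//B3LYP-D3(BJ)/def2-SVP in the gas phase, in electronic energy, between the minima at the two ends of the path.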